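`C[C-:4]([N+:2](c1ccoc1)=[CH2:5])/[CH:1]=[C:9](/C)[CH3:3]`

A: H3-C3 has to break and H3-C5 has to form, in `C[C-:4]([N+:2](c1ccoc1)=[CH2:5])/[CH:1]=[C:9](/C)[CH3:3]>>C/[C:4]([N:2](c1ccoc1)[CH3:5])=[CH:1]/[C:9](C)=[CH2:3]`.

As drawn, from left to right, this step is a [1,6] shift of hydrogen from a methyl group, cis to the dipole on the far carbon of the vinyl group, to the methylene end of a vinyl azomethine ylide, giving an N-methyl-1-aminodiene.

B: Which other bonds change in the drawing?

A: C3-C9 rises to a double bond, and C9-C1 drops to a single bond. C1-C4 rises to a double bond, and N2-C5 drops to a single bond.

B: And what sits on the reacting atoms?

A: C3 is a methyl carbon on C9, and C9 carries a second methyl group. C5 is the methylene end, doubly bonded to N2, which bears the formal positive charge and also holds the furan ring. C4 bears the formal negative charge and a methyl group, and C1 links C4 to C9.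

B: So the hydrogen goes from one end of the chain C3, C9, C1, C4, N2, C5 to the other. Does anything stand between reactant and product?

A: The path runs in one stage. The saddle point has a single imaginary frequency of 686i cm-1.

B: How long are the two bonds to H3 there?

A: The optimised structure has H3-C5 at 1.58 Å and H3-C3 at 1.24 Å at the transition state. For comparison, the reactant has H3-C3 at 1.12 Å at the reactant end of the path, and the product has H3-C5 at 1.10 Å at the product end of the path.

B: Which of the two has come further in bond order?

A: Charges are IAO charges and bond orders are Wiberg bond orders in the IAO basis, at B3LYP-D3(BJ)/def2-SVP. H3-C5 has covered 27% of the way to its product bond order at the transition state, and H3-C3 has covered 29% of the way to its product bond order. At the transition state, H3-C3 and H3-C5 are about equally far along.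

B: Where do the bonds along the chain stand?

A: The saddle point has C3-C9 with a bond order of 1.23 at the transition state and C1-C4 with a bond order of 1.36. Beside them stand C9-C1 with a bond order of 1.48 and N2-C5 with a bond order of 1.20.

B: Where does that place the transition state between the two ends?

A: The transition state is early.

B: What charge does the moving hydrogen carry?

A: The reactant has a charge of 0.13 e on H3 at the reactant end of the path, and the saddle point has a charge of 0.14 e on H3 at the transition state.

B: How high is the barrier, and where does the step end?

A: For the energies, unless the sentence names something else, read every energy as free energy (harmonic, 1 M) at ωB97X-D/def2-SVP on geometries from B3LYP-D3(BJ)/def2-SVP in the gas phase and every barrier as measured from the minimum at the reactant end of the path. The climb comes out as a barrier of 1.2 kcal/mol above the minimum at the reactant end of the path, in free energy (harmonic, 1 M) at ωB97X-D/def2-SVP//B3LYP-D3(BJ)/def2-SVP in the gas phase. The calculation ends the step with a -30.1 kcal/mol reaction energy between the minima at the two ends of the path, in free energy (harmonic, 1 M) at ωB97X-D/def2-SVP//B3LYP-D3(BJ)/def2-SVP in the gas phase.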